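`CC(C)O[C:3]1=[CH:6][N:5](C)[C:7](=[O:8])[C:4]1=O`

Start with what the drawing gives a bench chemist. The reactant is a five-membered ring with two neighbouring carbonyl groups in it. C7 carries O8 and is bonded to the ring nitrogen N5, which also bears a methyl group. C4, the other carbonyl carbon, sits between C7 and C3. C3 bears the isopropoxy group and is double-bonded to C6, a ring carbon with one hydrogen that closes back onto N5.

The reaction as drawn is `CC(C)O[C:3]1=[CH:6][N:5](C)[C:7](=[O:8])[C:4]1=O>>CC(C)O[C:3](/[CH:6]=[N:5]/C)=[C:4]=O.[C-:7]#[O+:8]`.

As drawn, from left to right, this step is a loss of carbon monoxide from a pyrrole-2,3-dione to an imidoylketene.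

Two ring bonds break, N5-C7 and C7-C4, and C7 leaves with O8 as carbon monoxide. One molecule goes in and two come out. What stays behind is an open chain: N5-C6 rises to a double bond, C3-C6 drops to a single bond and C4-C3 rises to a double bond, while in the departing carbon monoxide C7-O8 rises to a triple bond. N5 keeps its methyl group, C3 keeps the isopropoxy group and C4 keeps its oxygen.

How high is the saddle point on the way there? From which starting point is that height counted? And what becomes of the height when the same structures are taken to other levels?

The setting, unless another is named: electronic energy, ωB97M-V/def2-TZVP//B3LYP-D3(BJ)/def2-SVP, the gas phase, with a barrier measured from the reactant at its lowest located minimum.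

The climb from the ring to the saddle point comes to a barrier of 45.5 kcal/mol in electronic energy above the reactant at its lowest located minimum at ωB97M-V/def2-TZVP//B3LYP-D3(BJ)/def2-SVP in the gas phase.

One molecule goes in, so there are no partners to count from, but the reactant end of the path is a starting point of its own. That start gives a barrier of 45.4 kcal/mol in electronic energy above the minimum at the reactant end of the path at ωB97M-V/def2-TZVP//B3LYP-D3(BJ)/def2-SVP in the gas phase.

Now the level. The structures stay fixed while the method for the energy changes.

One set of structures, the saddle point and the minima on both sides as optimised at B3LYP-D3(BJ)/def2-SVP, gives a barrier in electronic energy above the reactant at its lowest located minimum in the gas phase of 48.1 kcal/mol at B3LYP-D3(BJ)/def2-SVP, 44.6 kcal/mol at B3LYP-D3(BJ)/6-31G(d), 42.2 kcal/mol at B3LYP-D3(BJ)/def2-TZVP, 45.4 kcal/mol at M06-2X/6-311+G(d,p) and 45.5 kcal/mol at ωB97M-V/def2-TZVP.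

Taking the shifts one at a time, going from B3LYP-D3(BJ)/def2-SVP to B3LYP-D3(BJ)/6-31G(d)//B3LYP-D3(BJ)/def2-SVP, in electronic energy in the gas phase, lowers the barrier, counted from the reactant at its lowest located minimum, by 3.5 kcal/mol. Along the same lines, going from B3LYP-D3(BJ)/def2-SVP to B3LYP-D3(BJ)/def2-TZVP//B3LYP-D3(BJ)/def2-SVP, in electronic energy in the gas phase, lowers the barrier, counted from the reactant at its lowest located minimum, by 5.9 kcal/mol. Last of the three, going from B3LYP-D3(BJ)/def2-SVP to M06-2X/6-311+G(d,p)//B3LYP-D3(BJ)/def2-SVP, in electronic energy in the gas phase, lowers the barrier, counted from the reactant at its lowest located minimum, by 2.7 kcal/mol.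

Where does the step lead, once the ring has opened and the carbon monoxide has gone?

The path shows a 41.5 kcal/mol reaction energy in electronic energy between the minima at the two ends of the path at B3LYP-D3(BJ)/def2-SVP in the gas phase. It also shows a 32.5 kcal/mol reaction energy in electronic energy between the minima at the two ends of the path at ωB97M-V/def2-TZVP//B3LYP-D3(BJ)/def2-SVP in the gas phase.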